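In `CC(C)(C)/[CH:5]=[N+:4](/C)[O-:2].CC(=O)[C:1]#[CH:6]>>CC(=O)[C:1]1=[CH:6][O:2][N:4](C)[C@H:5]1C(C)(C)C`, two bonds have to be made, C5-C1 and O2-C6, while C5-N4 drops to a single bond and the triple bond C1-C6 becomes a double bond. As drawn, from left to right, this step is a 1,3-dipolar cycloaddition of a nitrone to an alkyne.

The nitrone offers a chain of three atoms, C5, N4 and O2. C5 bears one hydrogen and a tert-butyl group. N4 bears a methyl group and a formal positive charge, and O2 is a terminal oxygen with a formal negative charge. The alkyne is a methyl ketone with two different ends to its triple bond: C6 is the terminal carbon and bears one hydrogen, whereas C1 bears an acetyl group, the carbonyl carbon of which is attached directly to C1. The carbon-oxygen double bond of that acetyl group is drawn unchanged on both sides of the reaction.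

Each partner therefore presents two ends, C5 and O2 on the nitrone, C1 and C6 on the alkyne. The pairing as drawn joins C5 to the acetyl-bearing carbon C1, and O2 to the hydrogen-bearing carbon C6. At the saddle point the reacting atoms form a ring of five atoms.

The product contains a new ring of five atoms, in the sequence C1, C6, O2, N4, C5, and it carries no formal charges. The acetyl group on C1 and the tert-butyl group on C5 stand on neighbouring ring atoms, and C5 is drawn as a stereocentre.

Both barriers are electronic energies in the gas phase, counted from the separated molecules, on geometries from B3LYP-D3(BJ)/def2-SVP. 10.6 kcal/mol at M06-2X/def2-TZVP, 9.8 kcal/mol at ωB97M-V/def2-TZVP: this step's barrier moves by -0.8 kcal/mol between the two. That move has a median of -1.2 kcal/mol in its class (194 steps computed alike) and runs from -1.9 kcal/mol to -0.8 kcal/mol in eight of ten: this step lies at the upper edge of that span. In eight of ten or more of these steps the class's median, added to the barrier at M06-2X/def2-TZVP, gave the barrier at ωB97M-V/def2-TZVP to within 0.7 kcal/mol: on a next step of the class computed alike allow for that much. For this step too the sum came within the allowance: 9.4 kcal/mol, 0.4 kcal/mol from its barrier at ωB97M-V/def2-TZVP.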